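Which bonds have to be made and broken in `N[CH:9]([CH:6]=[CH2:4])[CH2:2][NH2:5]>>[NH:5]=[CH2:2].N/[CH:9]=[CH:6]\[CH3:4]`, and what barrier does this step have in two kinds of calculation? A class here gathers steps in which the same bonds change; in this step a carbon-hydrogen bond forms, a carbon-carbon bond breaks, a hydrogen-nitrogen bond breaks, a carbon-carbon single bond becomes a double bond, a carbon-nitrogen single bond becomes a double bond and a carbon-carbon double bond becomes a single bond; its fellow members are steps that start from one molecule, from two public data sets, recomputed here. Of a structure only the changing bonds, and which of them have an atom in common, decide on membership; 10 non-hydrogen atoms is the largest member's size.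

C4-H5 forms, and H5-N5 and C9-C2 break. C2-N5 rises to a double bond, C9-C6 rises to a double bond, and C4-C6 drops to a single bond. The reactant `[CH2:4]=[CH:6][CH:9](N)[CH2:2][NH2:5]` is an open-chain diamine with four carbons in a row: C4, C6, C9 and C2. C4 is the methylene end of a vinyl group, double-bonded to C6, which bears one hydrogen. C9 is the branching carbon: it joins C6 to C2 and bears one hydrogen and an unlabelled amino group. C2 is a methylene carbon bound to N5, the nitrogen of the second amino group, and H5 is one of the two hydrogens on N5. At the saddle point the reacting atoms H5, N5, C2, C9, C6 and C4 form a ring of six atoms. One molecule gives two. In methanimine, `[CH2:2]=[NH:5]`, N5 bears one hydrogen and C2 bears two. In the enamine `[CH3:4]/[CH:6]=[CH:9]\N`, C9 keeps its amino group, C4 is a methyl carbon with the former H5 as its third hydrogen, and the amino and methyl groups stand cis across the new double bond as drawn.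

The geometries come from B3LYP-D3(BJ)/def2-SVP; the barriers, electronic energies in the gas phase, count from the minimum at the reactant end of the path. 44.0 kcal/mol at B3LYP/def2-SVP, 42.9 kcal/mol at B3LYP-D3(BJ)/def2-SVP: this step's barrier moves by -1.1 kcal/mol between the two. Eight of ten of the 62 steps of its class computed alike show a move between -1.5 kcal/mol and -0.2 kcal/mol, with a median of -0.8 kcal/mol: this step lies inside that span. For a next step computed alike expect the barrier at B3LYP-D3(BJ)/def2-SVP within 0.7 kcal/mol of its barrier at B3LYP/def2-SVP plus the class's median: in the class itself that held for eight of ten or more of the steps. This step itself: 44.0 kcal/mol at B3LYP/def2-SVP against 42.9 kcal/mol at B3LYP-D3(BJ)/def2-SVP, 1.1 kcal/mol apart; with the median added 43.2 kcal/mol, 0.3 kcal/mol apart: within the allowance. This step belongs to the 62 steps counted. This step's barrier is better taken from ωB97M-V/def2-TZVP, which on the same geometries gives 53.1 kcal/mol.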